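`C=[C:6]=[CH2:9].C=N[CH2:4][NH2:3]`

C6-H4 and C9-H3 are the bonds to be made, and H4-C4 and H3-N3 the bonds to be broken, in `C=[C:6]=[CH2:9].C=N[CH2:4][NH2:3]>>[H]/[N:3]=[CH:4]/N=C.C=[CH:6][CH3:9]`. Two carbon-hydrogen bonds form, a carbon-hydrogen bond breaks, a hydrogen-nitrogen bond breaks, a carbon-nitrogen single bond becomes a double bond and a carbon-carbon double bond becomes a single bond: this pattern the step shares with the other members of its class, steps that start from two molecules, all from a public data set, all recomputed at one level. The sorting looks at the changing bonds and at which of them share an atom, at nothing beyond in the molecules; the members hold up to 10 non-hydrogen atoms. One molecule is allene, a chain of three carbons joined by two double bonds. Its central carbon, C6, bears no hydrogen and is doubly bonded to C9 and to a second methylene end. C9 is a methylene end bearing two hydrogens. The other molecule has a saturated carbon, C4, between two nitrogens. C4 bears H4 and one further hydrogen. N3 is an amino nitrogen bearing H3 and one further hydrogen. The second nitrogen on C4 is doubly bonded to a methylene carbon. H4 ends on the central carbon C6, and H3 ends on the methylene carbon C9, while C9-C6 drops to a single bond and C4-N3 rises to a double bond. One product is propene, in which C6 now bears the former H4 and C9 is a methyl group carrying the former H3. In the other product, C4 bears one hydrogen and is doubly bonded to N3, which now bears one hydrogen. At the saddle point, C6, C9, H3, N3, C4 and H4 form a ring of six atoms. Both barriers count from the separated molecules, at B3LYP-D3(BJ)/def2-SVP in the gas phase, with geometries and harmonic frequencies of that level; in this class two molecules meet at the saddle point. Zero-point energy is what a molecule's vibrations keep at absolute zero; a barrier takes in its change from starting point to saddle point. This step's barrier is 29.9 kcal/mol in electronic energy and 27.6 kcal/mol with zero-point energy: a correction of -2.3 kcal/mol. In the 51 steps counted for this class the median correction is -3.2 kcal/mol, four in five from -3.7 kcal/mol to -2.8 kcal/mol; this step's correction lies over that range. The rule to carry over: electronic barrier less 3.2 kcal/mol gives the barrier with zero-point energy, within 0.5 kcal/mol for at least four in five counted steps. The rule's answer for this step is 26.7 kcal/mol, the calculated barrier 27.6 kcal/mol; they part by 0.9 kcal/mol: outside the margin. On the same geometries the more reliable ωB97M-V/def2-TZVP gives this step an electronic barrier of 42.2 kcal/mol.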